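Start with the ring where the bonds change, and read it off the reaction as drawn: `[CH2:2]=[S+:8][O-:6].C/[CH:4]=[CH:5]\c1cccc(C#N)c1>>C[C@H:4]1[CH2:2][S:8][O:6][C@H:5]1c1cccc(C#N)c1`. At the transition state the reacting atoms C2, S8, O6, C5 and C4 form a ring of five atoms, and the shape is exo.

Now the partners, one at a time. `[CH2:2]=[S+:8][O-:6]` is a chain of three heavy atoms: C2 is a methylene end double-bonded to S8, S8 carries a formal plus, and O6 at the other end carries a formal minus. `C/[CH:4]=[CH:5]\c1cccc(C#N)c1` brings the double bond C4-C5. C4 holds a methyl group, C5 holds a benzene ring with a cyano group meta to C5, and these two groups are drawn cis on the double bond.

Each end of the chain has to find a carbon of that double bond, and two pairings are possible on the drawn atoms. The product as drawn says which one this is: `C[C@H:4]1[CH2:2][S:8][O:6][C@H:5]1c1cccc(C#N)c1` has C2 joined to C4, the carbon with the methyl group, and O6 joined to C5, the carbon with the aryl ring. Going round the five-membered ring of the product: C4, C2, S8, O6, C5, and back to C4. Every atom of both partners is still there, and nothing leaves. The formal charges on S8 and O6 are gone in the product, and C4 and C5 are now stereocentres as drawn. The calculation has all of this as one step, with one saddle point between the complex of the two partners and the ring.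

Each number in a solvent rests on single points at the gas-phase geometries, in electronic energy at B3LYP-D3(BJ)/def2-SVP, and is set against the gas phase; the barrier is counted from the complex of the two partners; up to 0.5 kcal/mol counts as about the same. The calculation gives a barrier of 19.2 kcal/mol in the gas phase. In acetonitrile the conductor-like model lowers the barrier by 1.0 kcal/mol and SMD lowers it by 1.9 kcal/mol. In toluene the conductor-like model lowers the barrier by 0.5 kcal/mol and SMD lowers it by 1.1 kcal/mol: the first counts as about the same as in the gas phase. Between the two solvents in the conductor-like model the barrier differs by 0.5 kcal/mol, which counts as about the same. The charges are IAO charges. The labelled atoms are C2, S8 and O6 of the chain and C4 and C5 of the double bond: C2-C4 and O6-C5 form, C2-S8 and C4-C5 drop to a single bond, and S8-O6 is drawn single on both sides. The labelled atoms bear 0.46 e less charge, whatever its sign, at the transition state than at the reactant end of the path. Of every 100 steps computed alike whose labelled atoms bear over 0.10 e less charge, signs aside, at the transition state, acetonitrile in the conductor-like model lowers the barrier in 31, leaves it about the same in 35 and raises it in 34: this step is one of the 31 with the lower barrier; in SMD acetonitrile lowers this step's barrier. B3LYP-D3(BJ)/def2-SVP puts this step's gas-phase barrier too low: on the same geometries ωB97M-V/def2-TZVP gives 27.7 kcal/mol.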